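The question is how the step `[BH3-:6][NH3+:8].FC(F)(F)[C:4](c1ccccn1)=[O:9]>>[BH2:6][NH2:8].FC(F)(F)[C@H:4](c1ccccn1)[OH:9]` runs from its reactant end to its product end, where its transition state lies and how its bonds change relative to one another.

Two bonds have to be made, H8-O9 and H6-C4, and two have to be broken, H8-N8 and B6-H6. The left side holds two molecules. In `[BH3-:6][NH3+:8]` the boron B6 carries a negative formal charge and the nitrogen N8 a positive one; B6 bears the hydrogen H6 and N8 bears the hydrogen H8. In `FC(F)(F)[C:4](c1ccccn1)=[O:9]` the carbonyl carbon C4 is double-bonded to O9 and carries a trifluoromethyl group and a pyridine ring, joined at the ring carbon next to the ring nitrogen. So H6 has to pass from boron to carbon and H8 from nitrogen to oxygen, and C4-O9 drops to a single bond. On the right stand `[BH2:6][NH2:8]`, neutral as drawn, and the alcohol `FC(F)(F)[C@H:4](c1ccccn1)[OH:9]`, where C4 carries the former H6 and O9 carries the former H8. The step drawn here, read from left to right, is a transfer of two hydrogens from an amine borane to a carbonyl group.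

For the path, the level is B3LYP-D3(BJ)/def2-SVP in the gas phase and the energies are given in electronic energy, unless something else is named; a barrier is counted from the complex of the two partners. For the bonds, bond orders are Wiberg bond orders in the IAO basis.

The atoms to watch are H8 and H6, and 25% into the stretch of the path in which the bonds change, the electronic energy at B3LYP-D3(BJ)/def2-SVP in the gas phase stands at 5.7 kcal/mol above the complex of the two partners; H8-O9 is 1.64 Å long (bond order 0.12), H6-C4 is 1.75 Å long (0.16), H8-N8 is 1.05 Å long (0.78), B6-H6 is 1.26 Å long (0.76).

Where does the transition state lie? The transition state lies at 44% of the stretch of the path in which the bonds change.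

How high is the transition state? The computed climb comes out as a 7.1 kcal/mol barrier in electronic energy above the complex of the two partners at B3LYP-D3(BJ)/def2-SVP in the gas phase. Beside it stands a 10.4 kcal/mol barrier in electronic energy above the complex of the two partners at ωB97M-V/def2-TZVP//B3LYP-D3(BJ)/def2-SVP in the gas phase.

How far have the bond changes come there? Judged by how far the bond changes have come at the transition state, 34% on average (under 40% early, over 60% late), the transition state is early; the per cent of the stretch says where it lies on the way, which is another measure.

Do H8-O9 and H8-N8 change together or one after the other? Along the path H8-O9 and H8-N8 change together. In figures, H8-O9 reaches half of its change at 52% of the stretch of the path in which the bonds change, and H8-N8 reaches half of its change at 52% of that stretch. H8-O9 and H8-N8 are about equally far along at the transition state.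

At which point of the path does each of B6-H6 and H6-C4 reach half of its change? B6-H6 reaches half of its change at 46% of the stretch of the path in which the bonds change, and H6-C4 reaches half of its change at 47% of that stretch.

N8 and B6 are the atoms that give up H8 and H6. Around these two atoms, 74% into the stretch of the path in which the bonds change, the electronic energy at B3LYP-D3(BJ)/def2-SVP in the gas phase stands at 9.1 kcal/mol below the complex of the two partners; H8-O9 is 0.99 Å long (bond order 0.74), H6-C4 is 1.12 Å long (0.79), H8-N8 is 1.70 Å long (0.13), B6-H6 is 1.68 Å long (0.12).

At 74% of that stretch the path is not yet at its end: the energy there lies 13.0 kcal/mol above the minimum at the product end of the path. The calculation gives a reaction energy of -22.1 kcal/mol in electronic energy between the minima at the two ends of the path at B3LYP-D3(BJ)/def2-SVP in the gas phase.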